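Groups first. In the ketene `C[CH:2]=[C:8]=O`, C2 carries one methyl group and one hydrogen. It is double-bonded to C8, the central carbon, which holds a doubly bonded oxygen of its own. In the ketene `CCC(C)=[C:1]=[O:7]`, C1 is the central carbon. It is double-bonded to O7 on one side and, on the other, to a carbon bearing one methyl and one ethyl group. So neither reacting carbon of the first molecule carries anything beyond a methyl group, a hydrogen and its ketene neighbours, while the ethyl and methyl groups of the second sit one atom away from C1.

The drawn product, `CC/C(C)=[C:1]1/[O:7][C:8](=O)[C@H:2]1C`, has a four-membered ring. Going round it, one meets C1, C2, C8 and O7 in turn. C2 keeps its methyl group and hydrogen and is drawn as a stereocentre. C8 keeps its outer oxygen as a carbonyl. C1 keeps its double bond to the carbon with the methyl and ethyl groups, now outside the ring. O7 ends up as the ring oxygen. Two bonds form: C2-C1 and C8-O7. C2-C8 drops to a single bond, and so does C1-O7.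

As drawn, from left to right, this step is a [2+2] cycloaddition of two ketenes to a 4-alkylidene beta-lactone (the diketene type).

From these structures the forecaster reasoned that the two ketenes would play different roles. The outer carbon C2 should be the nucleophilic site, and the central carbon C1 should be the electrophilic one. Attack of C2 on C1 was thought to be the natural opening event. That attack would push electron density onto O7 and would leave C8 as an acylium-like carbon with a positive charge. The forecaster reasoned that the closure at C8-O7 would be a charge recombination of this polarized species. The forecaster concluded that C2-C1 would change before C8-O7. The path would then cross a single saddle in two stages: a first stage of carbon-carbon bonding, then a stage of ring closure through oxygen. The forecaster judged that the transition state would be central. The forecaster reasoned that the step would be orbital-allowed, and that the alkyl groups on both partners and the complex as starting point would fix the height of the barrier.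

Now the path itself. Two gaps are worth watching along it, and note to self, keep them apart: C2 to C1, and C8 to O7.

Unless something else is named, an energy here is an electronic energy at B3LYP-D3(BJ)/def2-SVP in the gas phase, and a barrier is counted from the complex of the two partners. Bond orders are Wiberg bond orders in the IAO basis and charges are IAO charges.

At the first stop, the thing to look at is how each of the two gaps stands.

24% into the stretch of the path in which the bonds change, the electronic energy at B3LYP-D3(BJ)/def2-SVP in the gas phase stands at 20.0 kcal/mol above the complex of the two partners; C2-C1 is 1.92 Å long (bond order 0.42), C8-O7 is 2.80 Å long (0.07).

Where does the transition state lie? The transition state comes at 48% of the stretch of the path in which the bonds change. What do the two gaps look like at that spot? 48% into the stretch of the path in which the bonds change, the electronic energy at B3LYP-D3(BJ)/def2-SVP in the gas phase stands at 22.5 kcal/mol above the complex of the two partners; C2-C1 is 1.61 Å long (bond order 0.76), C8-O7 is 2.43 Å long (0.15). At the transition state, C2-C1 is further along than C8-O7. The blind forecast that the transition state would be central holds: judged by how far the bond changes have come, the transition state is central.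

How high is that saddle? The calculation puts it at a 22.5 kcal/mol barrier in electronic energy above the complex of the two partners at B3LYP-D3(BJ)/def2-SVP in the gas phase. Recounted on that geometry, the climb comes out as a 23.1 kcal/mol barrier in electronic energy above the complex of the two partners at ωB97M-V/def2-TZVP//B3LYP-D3(BJ)/def2-SVP in the gas phase. For the height of the climb, the blind forecast of 24.0 kcal/mol for the barrier in electronic energy above the complex of the two partners at B3LYP-D3(BJ)/def2-SVP in the gas phase lies 1.5 kcal/mol over the calculated value and counts as a hit.

Do the two new bonds change together or one after the other? C2-C1 is half changed at 28% of the stretch of the path in which the bonds change, and C8-O7 is half changed at 72% of that stretch. Regarding sequence, the blind forecast that C2-C1 would change before C8-O7 along the path holds: along the path C2-C1 changes before C8-O7. As for the shape of the path, the forecast that the path would run in two stages does not hold: along the path the bonds change in one stage.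

One more place to look at: the two new ring bonds at the close of that stretch.

100% into the stretch of the path in which the bonds change, the electronic energy at B3LYP-D3(BJ)/def2-SVP in the gas phase stands at 7.2 kcal/mol below the complex of the two partners; C2-C1 is 1.51 Å long (bond order 0.96), C8-O7 is 1.42 Å long (0.93). At 100% of that stretch the path is not yet at its end: the energy there lies 21.5 kcal/mol above the minimum at the product end of the path. The calculation gives a -28.7 kcal/mol reaction energy in electronic energy between the minima at the two ends of the path at B3LYP-D3(BJ)/def2-SVP in the gas phase.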